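`C[CH2:9][OH:8].FC(F)[C:7](C1OCCO1)=[O:1]>>C[CH:9]=[O:8].FC(F)[C@@H:7](C1OCCO1)[OH:1]`

`C[CH2:9][OH:8].FC(F)[C:7](c1ccncc1)=[O:1]>>C[CH:9]=[O:8].FC(F)[C@H:7](c1ccncc1)[OH:1]`

As drawn, from left to right, either reaction is an uncatalysed transfer of two hydrogens from an alcohol to a carbonyl group.

The single change between the two structures is the group on C7: a 1,3-dioxolan-2-yl group in the 1,3-dioxolan-2-yl member, a 4-pyridyl group in the 4-pyridyl member. C7 is the carbonyl carbon of the ketone and one of the reacting atoms; the changed group sits directly on an atom that gains a bond. The other substituent on C7, a difluoromethyl group, is common to both ketones. The 1,3-dioxolan-2-yl group is a saturated five-membered ring with two oxygens, bound through the carbon between them. The 4-pyridyl group is a six-membered ring with one nitrogen, bound through the carbon opposite that nitrogen. The alcohol in both members is ethanol: C9 carries a methyl group, H9 and O8, and O8 carries H8. Two bonds form, H9-C7 and H8-O1, and two break, H9-C9 and O8-H8. C7-O1 drops to a single bond, and C9-O8 rises to a double bond. Ethanol becomes acetaldehyde, with C9 and O8 as its carbonyl group. The ketone becomes a secondary alcohol: C7 carries the former H9, the difluoromethyl group, the changed group and O1, and O1 carries the former H8.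

All barriers here come from one level, B3LYP-D3(BJ)/def2-SVP, in the gas phase; both members' barriers are counted from the separated molecules; which barrier is the lower is said only for gaps over 1.0 kcal/mol; one set of geometries, from B3LYP-D3(BJ)/def2-SVP, serves both kinds of energy, and the harmonic frequencies come from there too; 298.15 K and 1 atm, ideal gas, are the conditions of the free energies; from two separated molecules a barrier in free energy also counts the free motion that is lost when the two move as one at the saddle point, which the electronic energy leaves out. For the 1,3-dioxolan-2-yl member the barrier in electronic energy is 9.5 kcal/mol, for the 4-pyridyl member it is 16.9 kcal/mol; between the two lies a gap of 7.4 kcal/mol, the 1,3-dioxolan-2-yl member being the lower. The barriers in free energy are 19.8 kcal/mol for the 1,3-dioxolan-2-yl member and 26.1 kcal/mol for the 4-pyridyl member, a gap of 6.3 kcal/mol with the 1,3-dioxolan-2-yl member as the lower. From electronic energy to free energy the 1,3-dioxolan-2-yl member's barrier moves by +10.3 kcal/mol and the 4-pyridyl member's by +9.2 kcal/mol; the 4-pyridyl member's barrier less the 1,3-dioxolan-2-yl member's makes a gap of +7.4 kcal/mol before the change and of +6.3 kcal/mol after, a move of 1.1 kcal/mol. Over 250 counted pairs, made of 226 reactions of this class, 9.8 kcal/mol is the median size of a barrier's move and 0.5 kcal/mol that of a gap's; eight of ten gaps move by 0.9 kcal/mol or less; where the gap is called in electronic energy, in 136 pairs, the order holds in free energy in 110, turns in none and is too close to call in 26; this pair is among those counted. As for a further pair of this class, what the gap is in electronic energy serves as the estimate in free energy, and 0.9 kcal/mol is what eight of ten keep within; the barriers themselves move at least twice as far: 9.8 kcal/mol in the median against 0.5 kcal/mol; these numbers are on the change of the kind of energy alone, not on how true the harmonic treatment is. For this pair the gap's move is 1.1 kcal/mol: beyond the 0.9 kcal/mol of eight in ten; and the order stands: the lower barrier is the 1,3-dioxolan-2-yl member's in electronic energy and in free energy.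

How often such an estimate holds was counted on some computed cases of the class; for further cases it may hold less often.

Outside that comparison, on the same geometries, the more reliable ωB97M-V/def2-TZVP gives electronic barriers of 19.8 kcal/mol for the 1,3-dioxolan-2-yl member and 25.9 kcal/mol for the 4-pyridyl member.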